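The two reactions as drawn are `CO/[CH:9]=[CH:4]\[CH:8]=[CH2:2].N#C[C:7]#[CH:6]>>CO[C@@H:9]1[CH:4]=[CH:8][CH2:2][C:7](C#N)=[CH:6]1` and `CC(=O)O/[CH:9]=[CH:4]\[CH:8]=[CH2:2].N#C[C:7]#[CH:6]>>CC(=O)O[C@@H:9]1[CH:4]=[CH:8][CH2:2][C:7](C#N)=[CH:6]1`. The pair shown is made of two reactions of a single class: from left to right as drawn, a Diels-Alder reaction with an alkyne as the dienophile each time.

Both reactions have the same alkyne on the left-hand side, with the cyano group on C7 and a hydrogen on C6. Its partner on that side, in the methoxy member and the acetoxy member alike, is a chain of four carbons in the sequence C9, C4, C8, C2, drawn with two double bonds. The right-hand side of each member is one molecule, a six-membered ring of C9, C4, C8, C2, C7 and C6. That ring has two bonds that the left-hand side lacks: C2-C7 and C9-C6 are new. No link between two atoms is gone altogether. C4-C9 drops to a single bond, and so does C2-C8. C8-C4, single on the left-hand side, rises to a double bond. C7-C6 is a triple bond on the left-hand side and a double bond on the right-hand side. The one group changed is the group on C9: a methoxy group in the methoxy member, an acetoxy group in the acetoxy member. Its oxygen is bound to C9 on each side. C9 is the end of the chain on the left-hand side and a ring atom joined to C4 and C6 on the right-hand side. The group therefore sits directly on an atom whose bonds change.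

What is compared throughout is the electronic reaction energy at B3LYP-D3(BJ)/def2-SVP; a difference of 1.0 kcal/mol or less is too close to call; above that, the lower reaction energy is the more negative or less positive one; structures are not part of the comparison: reactants and products are the gas-phase ones in both media; for both members the reaction energy is taken between the separate, relaxed molecules of the two sides, right-hand side less left-hand side. The reaction energies in the gas phase are -61.1 kcal/mol (the methoxy member) and -64.6 kcal/mol (the acetoxy member): the acetoxy member is lower in reaction energy by 3.5 kcal/mol. For the reaction energy in a conductor-like polarizable continuum model of toluene the calculation returns -60.8 kcal/mol for the methoxy member and -64.5 kcal/mol for the acetoxy member: the acetoxy member is lower in reaction energy by 3.7 kcal/mol. Subtracting the methoxy member's reaction energy from the acetoxy member's gives the energy of a formal exchange: the acetoxy member's reaction forwards, the methoxy member's backwards. Putting the conductor-like model of toluene in place of the gas phase shifts the methoxy member's reaction energy by +0.3 kcal/mol and the acetoxy member's by +0.1 kcal/mol; with its sign, the difference is -3.5 kcal/mol before and -3.7 kcal/mol after the change, 0.2 kcal/mol apart. For this class the count runs over 67 pairs, which draw on 89 reactions: a reaction energy shifts by 0.6 kcal/mol in the median, a difference by 0.2 kcal/mol (sizes only); eight in ten differences change by 0.5 kcal/mol at most; a lower member can be named in the gas phase in 53 pairs: in the conductor-like model of toluene the same member is lower in 48, the other in none, and the call is too close in 5; this pair is part of that count. For a pair of the class that was not counted, carry the difference in the gas phase over unchanged; eight times out of ten the difference in the conductor-like model of toluene lies within 0.5 kcal/mol of that; the ranking is kept in 48 of 53 ranked pairs; the 0.2 kcal/mol of a difference compares with 0.6 kcal/mol for a reaction energy on its own: at least double; the 0.5 kcal/mol reflects how the differences scatter, not how accurate the continuum model is. For this pair the rule is off by 0.2 kcal/mol, a miss within the 0.5 kcal/mol that covers eight pairs in ten; the ranking is the same both times: the acetoxy member lies lower in the gas phase and in the conductor-like model of toluene.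

How often such an estimate holds was counted on some computed cases of the class; for further cases it may hold less often.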